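Begin with what sits on the reacting atoms, the one thing here that needs no calculation. In `C[C:4](C)=[CH:3]C(=O)C(F)(F)F` the double bond runs between C3 and C4. C3 bears one hydrogen and the trifluoroacetyl group, and C4 bears two methyl groups. The other molecule, `[CH:2]#[N+:5][NH-:6]`, is a chain of three atoms: C2 with one hydrogen, N5 with a formal positive charge in the middle, and N6 with one hydrogen and a formal negative charge.

What has to be known next is which end meets which. Either end of the chain can reach either carbon of the double bond, so two joinings can be drawn, and each closes a ring of five atoms. The path called trifluoroacetyl-bearing carbon at carbon is `[CH:2]#[N+:5][NH-:6].C[C:4](C)=[CH:3]C(=O)C(F)(F)F>>C[C:4]1(C)[NH:6][N:5]=[CH:2][C@@H:3]1C(=O)C(F)(F)F`: C2-C3 forms and N6-C4 forms. The path called trifluoroacetyl-bearing carbon at nitrogen is `[CH:2]#[N+:5][NH-:6].C[C:4](C)=[CH:3]C(=O)C(F)(F)F>>C[C:4]1(C)[CH:2]=[N:5][NH:6][C@@H:3]1C(=O)C(F)(F)F`: C2-C4 forms and N6-C3 forms. In both, C3-C4 drops to a single bond and C2-N5 drops from a triple to a double bond. The names say where the group ends up: on a ring carbon bonded to C2 in the one product, and on a ring carbon bonded to N6 in the other.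

How high is the barrier on each path? The drawings leave that open, though a forecaster who saw only the structures tried an answer. The forecaster reasoned that the trifluoroacetyl group pulled density away from C3 and made C4 the electrophilic site. It reasoned that C2 was the nucleophilic end of the dipole. That would send C2 to C4 and would leave N6 to close onto C3. The forecaster thought that the acyl group could stabilise the negative charge building on C3. The forecaster argued that the other joining would put the less nucleophilic nitrogen on the site that wanted a nucleophile. The forecaster expected that the path with the trifluoroacetyl-bearing carbon at nitrogen would have the lower barrier.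

Throughout, energies are given in electronic energy at ωB97M-V/def2-TZVP//B3LYP-D3(BJ)/def2-SVP in the gas phase and a barrier is counted from the separated molecules, unless something else is named. The blind forecast that the trifluoroacetyl-bearing carbon at nitrogen path would have the lower barrier does not hold: the barrier in electronic energy above the separated molecules at ωB97M-V/def2-TZVP//B3LYP-D3(BJ)/def2-SVP in the gas phase on the trifluoroacetyl-bearing carbon at nitrogen path, 4.9 kcal/mol, and that on the trifluoroacetyl-bearing carbon at carbon path, 4.3 kcal/mol, are about the same.

Two heights alone leave the structures unseen, so what do the saddle points look like? The reacting atoms form a ring of five atoms at both transition states, and in both the carbonyl of the trifluoroacetyl group is s-cis to the reacting C3-C4 double bond. How far have the new bonds come at each? Lengths give one answer and bond orders another; here bond orders are Wiberg bond orders in the IAO basis, at B3LYP-D3(BJ)/def2-SVP.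

Take the path that joins C2 to C3: the optimised structure has 2.42 Å for C2-C3 and 2.20 Å for N6-C4 at the transition state of the trifluoroacetyl-bearing carbon at carbon path. In bond order, C2-C3 has covered 21% of the way to its product bond order, and N6-C4 has covered 30% of the way to its product bond order.

The path that joins C2 to C4 comes to 2.15 Å for C2-C4 and 2.62 Å for N6-C3 at the transition state of the trifluoroacetyl-bearing carbon at nitrogen path. In bond order, C2-C4 has covered 34% of the way to its product bond order, and N6-C3 has covered 15% of the way to its product bond order.

How much do the two heights differ, and can anything be built on that difference? The barrier in electronic energy above the separated molecules at ωB97M-V/def2-TZVP//B3LYP-D3(BJ)/def2-SVP in the gas phase of the trifluoroacetyl-bearing carbon at carbon path and that of the trifluoroacetyl-bearing carbon at nitrogen path lie 0.6 kcal/mol apart, which counts as about the same. The trifluoroacetyl-bearing carbon at carbon path and the trifluoroacetyl-bearing carbon at nitrogen path lie too close to name a winner.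

Where along the way do the saddle points stand? The transition state is early in both paths. Does either of them have one forming bond clearly out in front? At the transition state of the trifluoroacetyl-bearing carbon at nitrogen path, C2-C4 is further along than N6-C3.

The products deserve the same scrutiny as the saddle points. The reaction energy in electronic energy between the separate, relaxed molecules of the two sides at ωB97M-V/def2-TZVP//B3LYP-D3(BJ)/def2-SVP in the gas phase on the trifluoroacetyl-bearing carbon at carbon path, -63.0 kcal/mol, is lower than that on the trifluoroacetyl-bearing carbon at nitrogen path, -61.0 kcal/mol.

The last question is what the barriers look like at the level of the geometries. The barrier in electronic energy above the separated molecules at B3LYP-D3(BJ)/def2-SVP in the gas phase on the trifluoroacetyl-bearing carbon at nitrogen path, 0.1 kcal/mol, and that on the trifluoroacetyl-bearing carbon at carbon path, 0.8 kcal/mol, are about the same.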